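The reaction as drawn is `C[N:7]=[N+:2]=[N-:3].C[C:5]#[C:9]c1ccc(Cl)cc1>>C[n:7]1[n:2][n:3][c:9](-c2ccc(Cl)cc2)[c:5]1C`. The azide carries a methyl group on N7, and its terminal nitrogen N3 bears no substituent. The alkyne carbon C5 bears a methyl group, and C9 bears the aryl ring. Two bonds form, N7-C5 and N3-C9, and at the transition state the reacting atoms form a ring of five atoms.

Only one position varies. The alkyne `C[C:5]#[C:9]c1ccc(Cl)cc1`, with a single chlorine para to the triple bond, is set against `C[C:5]#[C:9]c1c(F)c(F)c(F)c(F)c1F`, in which every free ring position bears fluorine. The azide `CN=[N+]=[N-]` is the same in both reactions. The changed group stands directly on C9, an atom that gains a bond, and one atom away from C5, which gains one too.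

The forecaster reasoned that the filled orbital of the azide would donate into the empty orbital of the alkyne. It reasoned that the pentafluorophenyl ring would draw electrons away by induction and would lower those empty orbitals. The effect should reach the forming N3-C9 bond directly. The 4-chlorophenyl ring was expected to withdraw only mildly. The forecaster judged that the ortho fluorines would blunt this advantage but would not reverse it. The forecaster concluded that the pentafluorophenyl member would have the lower barrier, and it guessed the size of the gap as well.

Unless something else is named, barriers are counted from the complex of the two partners and given in electronic energy, in the gas phase, at ωB97M-V/def2-TZVP//B3LYP-D3(BJ)/def2-SVP. The blind forecast that the pentafluorophenyl member would have the lower barrier holds: the barrier in electronic energy above the complex of the two partners at ωB97M-V/def2-TZVP//B3LYP-D3(BJ)/def2-SVP in the gas phase for the 4-chlorophenyl member, 26.6 kcal/mol, is higher than that for the pentafluorophenyl member, 25.4 kcal/mol. On the size of the gap, the blind forecast of 2.5 kcal/mol for the gap by which the pentafluorophenyl member would lie below the other, both barriers taken in electronic energy above the complex of the two partners at ωB97M-V/def2-TZVP//B3LYP-D3(BJ)/def2-SVP in the gas phase, came out 1.3 kcal/mol too large, which counts as a hit. Member against member, the barrier in electronic energy above the complex of the two partners at ωB97M-V/def2-TZVP//B3LYP-D3(BJ)/def2-SVP in the gas phase of the 4-chlorophenyl member lies 1.2 kcal/mol above that of the pentafluorophenyl member. The calculation also has a barrier of 22.9 kcal/mol in electronic energy above the complex of the two partners at B3LYP-D3(BJ)/def2-SVP in the gas phase for the 4-chlorophenyl member, and beside it stands a barrier of 22.5 kcal/mol in electronic energy above the complex of the two partners at B3LYP-D3(BJ)/def2-SVP in the gas phase for the pentafluorophenyl member.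

Now the transition states. Bond orders are Wiberg bond orders in the IAO basis and charges are IAO charges, at B3LYP-D3(BJ)/def2-SVP. The aryl group stands on C9. The bond to ask about next is N3-C9. In the optimised structures, the two members are about the same in the N3-C9 distance, the charge on N7, the charge on N3 and the charge on C9, all at the transition state. The other forming bond is N7-C5, at the carbon that bears the methyl group. In the calculation, N7-C5 at the transition state of the 4-chlorophenyl member, 2.21 Å, is longer than that bond at the transition state of the pentafluorophenyl member, 2.15 Å.

Within each member the two distances can be read against one another. N7-C5 at the transition state of the 4-chlorophenyl member, 2.21 Å, and N3-C9, 2.21 Å, are about the same. N7-C5 at the transition state of the pentafluorophenyl member, 2.15 Å, is shorter than N3-C9, 2.24 Å. On progress, at the transition state of the 4-chlorophenyl member, N3-C9 and N7-C5 are about equally far along, and at the transition state of the pentafluorophenyl member, N7-C5 and N3-C9 are about equally far along. As for the position on the path, the transition state is early in both members. On C5, the alkyne carbon farther from the varied group, the calculation has a charge of 0.00 e on C5 at the transition state of the 4-chlorophenyl member and a charge of 0.02 e on C5 at the transition state of the pentafluorophenyl member.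

The path ends at the products `Cc1c(-c2ccc(Cl)cc2)nnn1C` and `Cc1c(-c2c(F)c(F)c(F)c(F)c2F)nnn1C`. The reaction energy in electronic energy between the minima at the two ends of the path at ωB97M-V/def2-TZVP//B3LYP-D3(BJ)/def2-SVP in the gas phase for the pentafluorophenyl member, -69.6 kcal/mol, and that for the 4-chlorophenyl member, -69.5 kcal/mol, are about the same.

Does the N7-C5 distance at the transition state go along with the barrier in this pair?

In this pair the lower barrier in electronic energy above the complex of the two partners at ωB97M-V/def2-TZVP//B3LYP-D3(BJ)/def2-SVP in the gas phase goes with the shorter N7-C5 distance at the transition state.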